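The first thought on seeing these structures goes to the charged nitrogen-oxygen pair: `C[N+:2](C)([CH2:7][C:9](C(F)(F)C(F)(F)F)=[CH2:1])[O-:4]>>C[N:2](C)[O:4][CH2:1][C:9](C(F)(F)C(F)(F)F)=[CH2:7]`

As drawn, from left to right, this step is a [2,3]-Meisenheimer rearrangement of an allylic amine oxide.

What can be read off the drawing? N2 bears two methyl groups, O4 and C7, and it carries the formal positive charge, while O4 carries the formal negative one. C7 is bonded to C9, and C9 bears the pentafluoroethyl group and a double bond to the methylene end C1. Between the two drawings, C1-O4 forms and C7-N2 breaks. C1-C9 drops to a single bond and C9-C7 rises to a double bond.

What should the transition state look like? The forecaster reasoned that the electron pair on O4 would push into the new bond to C1. It reasoned that C7-N2 would release its electrons to give a neutral amine. The forecaster argued that relief of the charge separation should make the step strongly exothermic. It expected the two partial bonds to be of comparable length, and it judged the transition state central.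

How long should those two partial bonds be? The forecaster pictured both as clearly stretched. It expected the forming C1-O4 to be a little longer than the breaking C7-N2, because the exothermicity should bring the transition state slightly toward the reactant.

What should the pentafluoroethyl group do to the barrier? The forecaster reasoned that this group would draw electron density from the alkene and make C1 a better acceptor for the oxygen. It also thought that the group would destabilise the developing allylic character at C9 and the positive polarisation on C7. The forecaster concluded that the two effects should roughly cancel, and that the barrier should stay close to that of an unsubstituted allylic amine oxide.

What, then, of the two lengths in the optimised structures? The carbon-nitrogen bond opens with a C7-N2 distance of 1.54 Å at the reactant end of the path. The calculation then gives a C7-N2 distance of 2.07 Å at the transition state. The forecast of 2.05 Å for C7-N2 was 0.02 Å too short, which counts as a hit.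

The new carbon-oxygen contact comes next, and the saddle point has a C1-O4 distance of 2.12 Å. The forecast of 2.15 Å for C1-O4 was 0.03 Å too long, which counts as a hit. The finished bond stands at a C1-O4 distance of 1.42 Å at the product end of the path.

How high is the climb to that saddle point? Unless something else is named, an energy here is an electronic energy at ωB97X-D/def2-TZVP on geometries from B3LYP-D3(BJ)/def2-SVP in the gas phase and a barrier is counted from the minimum at the reactant end of the path. Is there any resting point along the way? The path runs in one stage. Between its two ends the step shows a reaction energy of -11.6 kcal/mol between the minima at the two ends of the path, in electronic energy at ωB97X-D/def2-TZVP//B3LYP-D3(BJ)/def2-SVP in the gas phase. For the climb itself, the computed path has a barrier that comes to 17.8 kcal/mol above the minimum at the reactant end of the path, in electronic energy at ωB97X-D/def2-TZVP//B3LYP-D3(BJ)/def2-SVP in the gas phase. The blind forecast of 22.0 kcal/mol for the barrier in electronic energy above the minimum at the reactant end of the path at ωB97X-D/def2-TZVP//B3LYP-D3(BJ)/def2-SVP in the gas phase was 4.2 kcal/mol too high.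

Where does the charge sit on the way up? The charges are IAO charges and the bond orders are of Wiberg's kind, in the IAO basis, at B3LYP-D3(BJ)/def2-SVP. On the oxygen, the calculation sets a charge of -0.70 e on O4 at the reactant end of the path beside a charge of -0.46 e on O4 at the transition state. The nitrogen shows a charge of 0.29 e on N2 at the reactant end of the path and a charge of 0.18 e on N2 at the transition state. The methylene end that receives the oxygen has a charge of -0.23 e on C1 at the reactant end of the path and a charge of -0.17 e on C1 at the transition state. The other methylene end has a charge of -0.16 e on C7 at the reactant end of the path and a charge of -0.24 e on C7 at the transition state. The forecast of positive polarisation on C7 does not hold, as this carbon becomes more negative.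

How far have the bonds come at the saddle point? The two bonds that are drawn as forming and breaking show a C1-O4 bond order of 0.33 and a C7-N2 bond order of 0.41. The allyl frame between them shows a C9-C7 bond order of 1.35 and a C1-C9 bond order of 1.50. Put as progress, C1-O4 has covered 32% of the way to its product bond order, and C7-N2 has covered 53% of the way to its product bond order. C7-N2 is further along than C1-O4 at the transition state, and on average the two forming and breaking bonds stand at 43% of their change in bond order at the transition state. The computed structure comes with a synchronicity of 0.76 at the transition state. As to the look of this saddle point, the blind forecast that the transition state would be central holds: the transition state is central.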